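`O=C1CC[N+:2](=[CH2:8])[N-:1]1.CO[C:9](C)=[CH2:4]>>CO[C@@:9]1(C)[N:1]2C(=O)CC[N:2]2[CH2:8][CH2:4]1`

`O=C1CC[N+:2](=[CH2:8])[N-:1]1.C[C:9](CO)=[CH2:4]>>C[C@@:9]1(CO)[N:1]2C(=O)CC[N:2]2[CH2:8][CH2:4]1`

Read from left to right, both reactions drawn here are of one class: each is a 1,3-dipolar cycloaddition of an azomethine imine to an alkene.

The methoxy member and the hydroxymethyl member start from one and the same dipole, a five-membered ring of two nitrogens and three carbons, one of these carbons a carbonyl carbon. Within this ring, N1 bears the formal negative charge and is bonded to the carbonyl carbon and to N2. N2 bears the formal positive charge and carries the methylene carbon C8 outside the ring through a double bond. Each alkene has a terminal methylene carbon, C4, double-bonded to C9, and C9 bears a methyl group in both members. Two bonds form in each reaction: C8-C4 and N1-C9. C8-N2 drops to a single bond, and C4-C9 drops to a single bond. The one change lies on C9, an atom of the new bond N1-C9: the methoxy member has a methoxy group there, attached through its oxygen, and the hydroxymethyl member has a hydroxymethyl group, attached through its carbon. Each product is a neutral bicycle of two five-membered rings that share one nitrogen-nitrogen bond. In each product, C9 is bonded to N1, C4, the methyl group and the changed group.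

One set of geometries, from B3LYP-D3(BJ)/def2-SVP, serves both levels; all barriers here are electronic energies in the gas phase; at 1.0 kcal/mol or less a gap counts as too close to call; both members' barriers are counted from the separated molecules.

For the methoxy member the barrier at M06-2X/def2-TZVP is 7.9 kcal/mol, for the hydroxymethyl member it is 4.5 kcal/mol: the hydroxymethyl member has the lower barrier, by 3.4 kcal/mol.

At ωB97M-V/def2-TZVP one finds a barrier of 7.3 kcal/mol for the methoxy member and of 3.7 kcal/mol for the hydroxymethyl member; the gap is 3.6 kcal/mol, and the lower barrier is the hydroxymethyl member's.

Between M06-2X/def2-TZVP and ωB97M-V/def2-TZVP the two barriers move by -0.6 kcal/mol (the methoxy member) and -0.8 kcal/mol (the hydroxymethyl member); with its sign, as the hydroxymethyl member's barrier less the methoxy member's, the gap reads -3.4 kcal/mol and then -3.6 kcal/mol: a move of 0.2 kcal/mol.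

Taking the counted pairs of the class together, 242 pairs of 267 reactions, barriers move by 0.7 kcal/mol in the median, gaps by 0.2 kcal/mol, each taken without its sign; in eight of ten pairs the gap moves by 0.4 kcal/mol at most; of the 189 pairs with a called gap at M06-2X/def2-TZVP the order is the same at ωB97M-V/def2-TZVP for 182, the other way round for none and too close to call for 7; this pair is one of those counted.

Where a further pair of the class comes in, the gap at M06-2X/def2-TZVP stands for the gap at ωB97M-V/def2-TZVP, give or take 0.4 kcal/mol in eight cases of ten; against a gap's 0.2 kcal/mol, a barrier's own median move is 0.7 kcal/mol: twice as much or more; these numbers leave aside how near either level comes to the truth.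

Here the gap moves by 0.2 kcal/mol, which is within the allowance of 0.4 kcal/mol; the pair's order holds: the hydroxymethyl member has the lower barrier at M06-2X/def2-TZVP and at ωB97M-V/def2-TZVP.

How often such an estimate holds was counted on some computed cases of the class; for further cases it may hold less often.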